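`CC(C)[C:3]1=[CH:4][C:9](=O)[C@H:8]1F`

Note to self, start with the drawing: C3 carries an isopropyl group, C4 a single hydrogen, C9 the carbonyl oxygen, and C8 a fluorine and a hydrogen, with C8 drawn as a stereocentre. As drawn, the step is `CC(C)[C:3]1=[CH:4][C:9](=O)[C@H:8]1F>>CC(C)/[C:3]([CH:4]=[C:9]=O)=[CH:8]\F`. The step drawn here, read from left to right, is an electrocyclic ring opening of a cyclobutenone to a vinylketene. The reactant is a four-membered ring running C3, C4, C9, C8, with its ring double bond between C3 and C4 and the carbonyl carbon C9 bonded directly to the fluorine-bearing carbon C8. The one bond that breaks is C9-C8, and the ring opens there. C4-C3 drops to a single bond. C3-C8 rises to a double bond, and C9-C4 rises to a double bond as well. New in the product: an open chain in which C9 bears just C4 and the oxygen, doubly bonded to each, and C8 is a double-bonded chain end with its fluorine and hydrogen. Measured from the reactant at its lowest located minimum, the two barriers share one level, B3LYP-D3(BJ)/def2-SVP, which also gave geometries and harmonic frequencies; the gas counts as ideal, 1 atm, 298.15 K; in this class one molecule passes through the saddle point. To reach a free energy of activation the electronic barrier is corrected for zero-point energy, for thermal enthalpy and, through minus the temperature times its change, for entropy. In free energy the barrier of this step reads 21.2 kcal/mol, in electronic energy 22.6 kcal/mol: they differ by the correction, -1.4 kcal/mol. -1.8 kcal/mol is the median correction over 649 of the class's steps, and -2.4 kcal/mol to -1.3 kcal/mol holds four in five of them; the step told here lies inside that range. For a further step of the class: its electronic barrier less 1.8 kcal/mol, margin 0.6 kcal/mol: enough in at least four of five counted steps. The rule's answer for this step is 20.8 kcal/mol, the calculated barrier 21.2 kcal/mol; they part by 0.4 kcal/mol: inside the margin.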